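The bonds to make and break, read off `FC(F)(F)c1cccc([C:9](=[O:3])/[CH:6]=[C:7](/C(F)(F)F)[O:8][SiH3:4])c1>>FC(F)(F)c1cccc(/[C:9]([O:3][SiH3:4])=[CH:6]/[C:7](C(F)(F)F)=[O:8])c1`: O3-Si4 forms and O8-Si4 breaks. As drawn, from left to right, this step is a 1,5-shift of a silyl group between the two oxygens of a silyl enol ether of a 1,3-dicarbonyl compound.

Note to self, start with the left side. The reactant `[O:3]=[C:9](/[CH:6]=[C:7](\[O:8][SiH3:4])C(F)(F)F)c1cccc(C(F)(F)F)c1` has the silyl group on O8, and O8 is singly bonded to C7. C7 is doubly bonded to C6, so this end of the chain is the enol ether. C6 carries one hydrogen and links C7 to C9. C9 is the ketone carbon, doubly bonded to O3. The silicon atom Si4 carries three hydrogens besides its oxygen, so nothing but hydrogen stands on the migrating silicon.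

Next, what stands on the reacting atoms. C7 bears a trifluoromethyl group directly. C9 bears an aryl group: a six-membered benzene ring with a second trifluoromethyl group, meta to the ring carbon attached to C9. So the molecule has two trifluoromethyl groups: one on a reacting atom, C7, and one out on the ring.

Now the right side. The product `[O:8]=[C:7](/[CH:6]=[C:9](\[O:3][SiH3:4])c1cccc(C(F)(F)F)c1)C(F)(F)F` has the silyl group on O3, and O8 is a ketone oxygen. C7 is the ketone carbon here and still holds its trifluoromethyl group, so the product is a trifluoromethyl ketone. C9 is the enol ether carbon here and still holds the aryl group. C6 keeps its hydrogen on both sides.

Bond by bond, then: C9-C6 rises to a double bond and C7-O8 rises to a double bond, while O3-C9 drops to a single bond and C6-C7 drops to a single bond. That makes one bond that forms, one that breaks, and four that change order. The chain O3, C9, C6, C7, O8 has five atoms, and Si4 passes from one end of it to the other. Both sides hold the same atoms, so the step is an isomerisation. The two sides are different molecules, though: the ketone carbon bears the aryl group on the left and a trifluoromethyl group on the right.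

Energies are electronic, at B3LYP-D3(BJ)/def2-SVP in the gas phase, counted from the minimum at the reactant end of the path; how far a bond has come means the share made of its change in Wiberg bond order between the path's two ends. The step has a barrier of 6.5 kcal/mol and a reaction energy of +0.8 kcal/mol. The saddle point has O3-Si4 at 1.92 Å (bond order 0.46) and O8-Si4 at 1.91 Å (bond order 0.46). There the two forming and breaking bonds have come 50% of their way on the mean; in its class, 31 steps computed alike, the median is 50% and eight of ten lie between 49% and 50%: this step lies at the upper edge of that span, within a point of its end. Halved at the median of their reaction energies, +0.7 kcal/mol, these steps show a median of 49% at the saddle points of the less uphill half and of 50% in the other half: within a point of each other: in this class the two halves do not part; this step is of the more uphill half. Three classes, computed alike and ordered by their median reaction energies, each with that median and, behind it, the median of how far the bonds have come at its saddle points: a 1,2-shift of hydrogen in a singlet carbene, 127 steps: -55.2 kcal/mol, 48%; an uncatalysed four-centre hydrosilylation of an imine, 47 steps: -28.6 kcal/mol, 46%; this step's class, 31 steps: +0.7 kcal/mol, 50%. On a next step of this step's class allow for one point to either side of the class's median: eight of ten or more of its steps lie within that.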